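A first thought on seeing the structures takes in the whole step: `CC[C:6]#[N+:8][CH2-:2].C/[CH:7]=[CH:3]\C1OCCO1>>CC[C:6]1=[N:8][CH2:2][C@@H:7](C)[C@H:3]1C1OCCO1`. The step drawn here, read from left to right, is a 1,3-dipolar cycloaddition of a nitrile ylide to an alkene. In the drawing, partner A is `[CH2-:2][N+:8]#[C:6]CC`, which bears C2, C6 and N8, and partner B is `C/[CH:7]=[CH:3]\C1OCCO1`, which bears C3 and C7. In partner A, C2 is a methylene carbon with a formal negative charge. It is bonded to N8, which bears a formal positive charge and a triple bond to C6, and C6 carries the ethyl group. In partner B, C3 and C7 share the double bond; C7 carries a methyl group and C3 carries the dioxolane ring. Across the step, C6-C3 and C2-C7 form as new bonds, and C3-C7 drops to a single bond. The product is a five-membered ring holding a carbon-nitrogen double bond, with ethyl, methyl and dioxolane substituents.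

The forecaster reasoned that C6 would carry the larger share of the highest occupied orbital. It concluded that C6 should be the more nucleophilic end of partner A. The forecaster reasoned that the methyl group would make C7 less attractive to a nucleophile. It argued that the two oxygens of the dioxolane would make C3 slightly more electrophilic, which is probably mistaken, as their pull should make the far carbon, C7, the more electrophilic one. From this pairing the forecaster expected C6-C3 to be the shorter forming bond at the transition state, and it expected C2-C7 to stay longer. The forecaster thought that the ethyl and dioxolane groups meeting at C6-C3 would keep that distance from becoming very short. Partner A was thought to be a reactive species with a low intrinsic barrier. The weak activation of partner B should still leave a climb above the complex of the partners. The forecaster expected a strongly exergonic step because two strong sigma bonds would replace two pi bonds. It concluded that the transition state should come early, with both forming bonds long.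

Now the calculation. Here the level is ωB97M-V/def2-TZVP//B3LYP-D3(BJ)/def2-SVP in the gas phase, energies are told in free energy (harmonic, 1 M) and a barrier is measured from the complex of the two partners, save where something else is named. The saddle point carries a single imaginary frequency of 270i cm-1, and the path runs in one stage. For the height of the step, the calculation gives a barrier of 13.0 kcal/mol in free energy (harmonic, 1 M) above the complex of the two partners at ωB97M-V/def2-TZVP//B3LYP-D3(BJ)/def2-SVP in the gas phase. The blind forecast of 14.0 kcal/mol for the barrier in free energy (harmonic, 1 M) above the complex of the two partners at ωB97M-V/def2-TZVP//B3LYP-D3(BJ)/def2-SVP in the gas phase turned out 1.0 kcal/mol too high, which counts as a hit. Over the whole path, the computed change is a reaction energy of -63.8 kcal/mol in free energy (harmonic, 1 M) between the minima at the two ends of the path at ωB97M-V/def2-TZVP//B3LYP-D3(BJ)/def2-SVP in the gas phase.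

The geometry of the saddle point comes next, one forming bond at a time. The optimised structure has C6-C3 measuring 2.44 Å at the transition state. The forecast of 2.28 Å for C6-C3 turned out 0.16 Å too short. The same structure has C2-C7 measuring 2.55 Å. The forecast of 2.55 Å for C2-C7 turned out exactly right, which counts as a hit. For scale, the path ends with C6-C3 measuring 1.53 Å at the product end of the path and C2-C7 measuring 1.55 Å. The motion across the saddle point offers a further view of these two bonds. Of the stretching of the two forming bonds in the imaginary mode, C2-C7 makes up 72%.

The electronic side of the step can then be set out. Charges are IAO charges and bond orders are Wiberg bond orders in the IAO basis, at B3LYP-D3(BJ)/def2-SVP. The orbitals of the separate partners include the HOMO of partner A at -5.3 eV at B3LYP-D3(BJ)/def2-SVP and the LUMO of partner B at 0.2 eV at B3LYP-D3(BJ)/def2-SVP. The gap from the HOMO of partner A to the LUMO of partner B at B3LYP-D3(BJ)/def2-SVP, 5.5 eV, is smaller than the gap from the HOMO of partner B to the LUMO of partner A at B3LYP-D3(BJ)/def2-SVP, 6.8 eV. Between the partners, partner A has given up 0.12 e of charge at the transition state, and partner B has taken up 0.12 e of charge at the transition state. Atom by atom, C6 shows a charge of -0.06 e on C6 at the reactant end of the path and a charge of 0.06 e on C6 at the transition state. Its new neighbour C3 shows a charge of -0.16 e on C3 at the reactant end of the path and a charge of -0.17 e on C3 at the transition state. At the other end of partner A, C2 shows a charge of -0.30 e on C2 at the reactant end of the path and a charge of -0.27 e on C2 at the transition state. Its new neighbour C7 shows a charge of -0.11 e on C7 at the reactant end of the path and a charge of -0.15 e on C7 at the transition state.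

How far have the bonds come at the saddle point? The new contacts carry a C6-C3 bond order of 0.20 and a C2-C7 bond order of 0.22. Within the partners, the calculation assigns a C3-C7 bond order of 1.67 and a C2-N8 bond order of 1.43. C6-C3 stands at 20% of its change in bond order, and C2-C7 stands at 22% of its change in bond order. The two forming bonds have made 21% of their change in bond order on average. As for the place of the saddle point on the path, the blind forecast that the transition state would be early holds: the transition state is early.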